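In the reaction drawn as `CC[C:8]#[N+:9][CH2-:2].CO[C:1]#[CH:5]>>CC[C:8]1=[N:9][CH2:2][CH:5]=[C:1]1OC`, an ethyl group sits on C8, N9 links C8 to the methylene end C2, and on the alkyne a methoxy group sits on C1 while C5 carries one hydrogen. Two bonds form, C8-C1 and C2-C5. The product has a five-membered ring. The step drawn here, read from left to right, is a 1,3-dipolar cycloaddition of a nitrile ylide to an alkyne.

The forecaster thought nitrile ylides among the most reactive dipoles because their positive nitrogen and carbanion are poorly stabilised. It reasoned that the filled orbital of the ylide is concentrated on C2 and, mistakenly, that the empty orbital of the alkyne is polarised toward C5, when the methoxy group, a pi donor, in fact polarises that empty orbital toward C1. It judged that the methoxy group would do little to accelerate the step, and it expected a low barrier. The forecaster reasoned that two pi bonds give way to two strong carbon-carbon sigma bonds, and it expected the high ground-state energy of the ylide to make the reaction strongly exothermic.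

Energies are given in electronic energy at ωB97M-V/def2-TZVP//B3LYP-D3(BJ)/def2-SVP in the gas phase and a barrier is counted from the separated molecules, unless something else is named. The calculation finds a barrier of 6.5 kcal/mol in electronic energy above the separated molecules at ωB97M-V/def2-TZVP//B3LYP-D3(BJ)/def2-SVP in the gas phase. The blind forecast of 7.0 kcal/mol for the barrier in electronic energy above the separated molecules at ωB97M-V/def2-TZVP//B3LYP-D3(BJ)/def2-SVP in the gas phase proved 0.5 kcal/mol too high, which counts as a hit.

This one saddle point can be quoted in several kinds of energy. A first correction brings a barrier of 6.9 kcal/mol in electronic energy with zero-point energy above the separated molecules at ωB97M-V/def2-TZVP//B3LYP-D3(BJ)/def2-SVP in the gas phase. The barrier, counted from the separated molecules, moves by 0.4 kcal/mol when electronic energy with zero-point energy takes the place of electronic energy at B3LYP-D3(BJ)/def2-SVP in the gas phase: the two values count as about the same. The next kind brings a barrier of 6.8 kcal/mol in enthalpy above the separated molecules at ωB97M-V/def2-TZVP//B3LYP-D3(BJ)/def2-SVP in the gas phase. The barrier, counted from the separated molecules, moves by 0.3 kcal/mol when enthalpy takes the place of electronic energy at B3LYP-D3(BJ)/def2-SVP in the gas phase: the two values count as about the same. The step to free energy yields a barrier of 17.7 kcal/mol in free energy (harmonic, 1 atm) above the separated molecules at ωB97M-V/def2-TZVP//B3LYP-D3(BJ)/def2-SVP in the gas phase. The barrier, counted from the separated molecules, rises by 11.2 kcal/mol when free energy (harmonic, 1 atm) takes the place of electronic energy at B3LYP-D3(BJ)/def2-SVP in the gas phase.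

The treatment of low modes after Grimme gives each vibration an entropy between that of a harmonic oscillator and that of a free rotor, the closer to the rotor the softer the vibration, and it leaves zero-point energy and enthalpy harmonic. That treatment yields a barrier of 18.8 kcal/mol in free energy (low modes after Grimme, 1 atm) above the separated molecules at ωB97M-V/def2-TZVP//B3LYP-D3(BJ)/def2-SVP in the gas phase. The barrier, counted from the separated molecules, rises by 12.3 kcal/mol when free energy (low modes after Grimme, 1 atm) takes the place of electronic energy at B3LYP-D3(BJ)/def2-SVP in the gas phase. The standard state comes next, with a barrier of 15.8 kcal/mol in free energy (harmonic, 1 M) above the separated molecules at ωB97M-V/def2-TZVP//B3LYP-D3(BJ)/def2-SVP in the gas phase. The Grimme treatment in that state gives a barrier of 16.9 kcal/mol in free energy (low modes after Grimme, 1 M) above the separated molecules at ωB97M-V/def2-TZVP//B3LYP-D3(BJ)/def2-SVP in the gas phase.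

The functional and basis set can be varied on the same geometries: the barrier in electronic energy above the separated molecules in the gas phase, always with the saddle point and the minima on both sides as optimised at B3LYP-D3(BJ)/def2-SVP, comes to 4.1 kcal/mol at B3LYP-D3(BJ)/def2-SVP, 3.2 kcal/mol at PBE0-D3(BJ)/def2-SVP, 6.2 kcal/mol at ωB97X-D/def2-SVP, 7.9 kcal/mol at ωB97X-D/def2-TZVP and 6.5 kcal/mol at ωB97M-V/def2-TZVP. Taking the alternatives in turn, in electronic energy in the gas phase, the change from B3LYP-D3(BJ)/def2-SVP to PBE0-D3(BJ)/def2-SVP//B3LYP-D3(BJ)/def2-SVP moves the barrier, counted from the separated molecules, by 0.9 kcal/mol: the two values count as about the same. Next, in electronic energy in the gas phase, the change from B3LYP-D3(BJ)/def2-SVP to ωB97X-D/def2-SVP//B3LYP-D3(BJ)/def2-SVP raises the barrier, counted from the separated molecules, by 2.1 kcal/mol. Finally, in electronic energy in the gas phase, the change from B3LYP-D3(BJ)/def2-SVP to ωB97X-D/def2-TZVP//B3LYP-D3(BJ)/def2-SVP raises the barrier, counted from the separated molecules, by 3.8 kcal/mol.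

The step leads onward to the ring. The path closes with a reaction energy that comes to -97.0 kcal/mol in electronic energy between the minima at the two ends of the path at B3LYP-D3(BJ)/def2-SVP in the gas phase. Its counterpart is a reaction energy that comes to -102.5 kcal/mol in electronic energy between the minima at the two ends of the path at ωB97M-V/def2-TZVP//B3LYP-D3(BJ)/def2-SVP in the gas phase. The step yields a reaction energy that comes to -107.3 kcal/mol in electronic energy between the separate, relaxed molecules of the two sides at ωB97M-V/def2-TZVP//B3LYP-D3(BJ)/def2-SVP in the gas phase. The blind forecast of -80.0 kcal/mol for the reaction energy in electronic energy between the separate, relaxed molecules of the two sides at ωB97M-V/def2-TZVP//B3LYP-D3(BJ)/def2-SVP in the gas phase proved 27.3 kcal/mol too high.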